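`C/[CH:8]=[CH:9]/[CH2:2][B-:5](F)(F)[N+:1](C1CC1)=[CH2:7]`

I start with the ring of six atoms in which the bonds change: C7, N1, B5, C2, C9, C8, and back to C7. The step as drawn is `C/[CH:8]=[CH:9]/[CH2:2][B-:5](F)(F)[N+:1](C1CC1)=[CH2:7]>>C[C@H:8]([CH2:7][N:1](C1CC1)[B:5](F)F)[CH:9]=[CH2:2]`. As drawn, from left to right, this step is a transfer of the allyl group from boron to the imine carbon within the adduct of an allylborane with an imine, over a ring of six, giving an aminoborane.

Now the reactant, `[CH2:7]=[N+:1](C1CC1)[B-:5](F)(F)[CH2:2]/[CH:9]=[CH:8]/C`. I read it atom by atom. N1 carries the formal positive charge. It bears a cyclopropyl group, is double-bonded to the methylene carbon C7 and is single-bonded to B5. B5 carries the formal negative charge and holds two fluorines. B5 is also bonded to C2. C2 is a methylene carbon joined to C9. C9 is double-bonded to C8, and C8 bears a methyl group. C2 and C8 are the two ends of the allyl unit.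

Now the product, `[CH2:2]=[CH:9][C@H:8](C)[CH2:7][N:1]([B:5](F)F)C1CC1`. N1 and B5 are neutral here. B5 keeps its two fluorines and stays bonded to N1. C8 is a stereocentre that holds the methyl group, C7 and C9. C9 and C2 make up a vinyl group, with C2 as its methylene end.

I can name the changes now. C8-C7 is a new bond. C2-B5 breaks. C8-C9 drops to a single bond. C9-C2 rises to a double bond. N1-C7 drops to a single bond.

That settles the drawing. I take the rest along the path, starting from the reactant end. Two conventions come first. Unless something else is named, an energy here is an electronic energy at B3LYP-D3(BJ)/def2-SVP in the gas phase and a barrier is counted from the minimum at the reactant end of the path. The transition state computed for this step is a boat. Charges are IAO charges and bond orders are Wiberg bond orders in the IAO basis.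

I look at C8-C7 and C2-B5. In the calculation, 1% of the way along the stretch of the path in which the bonds change, the electronic energy at B3LYP-D3(BJ)/def2-SVP in the gas phase lies 3.7 kcal/mol above the minimum at the reactant end of the path; C8-C7 measures 2.79 Å (bond order 0.05), C2-B5 measures 1.67 Å (0.82).

Where does the transition state lie? The transition state lies at 50% of the stretch of the path in which the bonds change.

And where does it stand in bond order? At the transition state the two forming and breaking bonds stand, on average, at 44% of their change in bond order; under 40% counts as early and over 60% as late, so it is central; the per cent of the stretch measures something else, the place on the way.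

How high is that saddle point? The calculation gives a barrier of 11.8 kcal/mol above the minimum at the reactant end of the path, in electronic energy at B3LYP-D3(BJ)/def2-SVP in the gas phase. Beside it stands a barrier of 15.4 kcal/mol above the minimum at the reactant end of the path, in electronic energy at ωB97M-V/def2-TZVP//B3LYP-D3(BJ)/def2-SVP in the gas phase.

Do C8-C7 and C2-B5 change together or one after the other? Along the path C8-C7 and C2-B5 change together. I put a figure on each bond. C8-C7 has made half of its change by 52% of the stretch of the path in which the bonds change. C2-B5 has made half of its change by 54% of that stretch. The path runs in one stage.

I return to C8-C7 and C2-B5 once more. On the computed path, 99% of the way along the stretch of the path in which the bonds change, the electronic energy at B3LYP-D3(BJ)/def2-SVP in the gas phase lies 12.5 kcal/mol below the minimum at the reactant end of the path; C8-C7 measures 1.60 Å (bond order 0.93), C2-B5 measures 2.56 Å (0.06). At 99% of that stretch the path is not yet at its end: the energy there lies 8.2 kcal/mol above the minimum at the product end of the path. For the whole step I have a reaction energy that comes to -20.7 kcal/mol between the minima at the two ends of the path, in electronic energy at B3LYP-D3(BJ)/def2-SVP in the gas phase.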